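I start with the drawing: `CCNC(=O)Nc1cc2c(-c3ccnc(C)c3)ccc(CNC(=O)OC[C:5]#[CH:4])c2cn1.Fc1ccc(C[N:9]=[N+:2]=[N-:6])cc1>>CCNC(=O)Nc1cc2c(-c3ccnc(C)c3)ccc(CNC(=O)OC[c:5]3[cH:4][n:9](Cc4ccc(F)cc4)[n:2][n:6]3)c2cn1`. On the left, C4 is the alkyne end of the substrate, and it carries one hydrogen and nothing else. Its neighbour C5 carries a methylene group, and that methylene is joined through an oxygen to a carbamate. The carbamate nitrogen is tied by a second methylene to the isoquinoline, which also bears the ethyl urea and the methylpyridine. Those groups sit several atoms away from C5. In the fluorobenzyl azide, N9 carries the benzylic methylene, and the fluorine stands para to that methylene on the benzene ring. N2 is the middle nitrogen, with the formal plus charge, and N6 is the bare terminal nitrogen, with the formal minus charge.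

This is a cycloaddition of an azide to a terminal alkyne that gives the 1,4-triazole. C4-N9 and C5-N6 are new bonds in the product. The new ring carries the fluorobenzyl group on N9, a hydrogen on C4 and the methylene of the carbamate arm on C5. The links C4-C5, N9-N2 and N2-N6 are drawn differently on the two sides.

How far apart are the atoms of each new bond at the transition state, and are the two pairs equally close? The optimised structure has C4-N9 at 2.10 Å and C5-N6 at 2.23 Å at the transition state. On the other side of the drawing sit a C4-N9 distance of 1.35 Å at the product end and a C5-N6 distance of 1.36 Å at the product end.

Now the links themselves, and here Wiberg bond orders and charges were taken from GFN2-xTB. How much bonding do the new pairs show at the transition state? The computation finds a bond order of 0.27 for C4-N9 at the saddle and a bond order of 0.25 for C5-N6. And how much multiple-bond character remains in the old links? The alkyne link shows a bond order of 2.58 for C4-C5. The azide chain carries a bond order of 1.47 for N9-N2 and a bond order of 2.09 for N2-N6.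

What remains for anyone planning this step is the energy: how high does the barrier lie, and where does the step end?

A neural network potential named OrbMol v2 gave the energies and coordinates. The potential aims to copy ωB97M-V with def2-TZVPD. Energies and geometries both carry a correction from a small network taught on like steps at the potential's target DFT level. For what comes next, numbers mean gas-phase electronic energy, measured from the two partners' complex. For this pair of molecules the calculation arrives at an activation barrier of 23.5 kcal/mol. The step closes with a -71.1 kcal/mol reaction energy from the first minimum to the last. The start is one located arrangement of the partners, in one conformer, which need not be the lowest.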